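In `CO[C:5]#[CH:1].C1CO[BH:9]O1>>CO/[CH:5]=[CH:1]/[B:9]1OCCO1`, C1-B9 and C5-H9 have to be made and B9-H9 has to be broken. The step drawn here, read from left to right, is a hydroboration of an alkyne by a free monomeric borane, boron and hydrogen adding to one side over four centres. On the left stands methoxyacetylene, a terminal alkyne: C1 carries a hydrogen, C5 carries the methoxy oxygen, and C1-C5 is the triple bond. The partner is a five-membered ring of boron, two oxygens and two methylene carbons. B9 in that ring bears H9 and the two ring oxygens. H9 passes from B9 to C5. On the right stands a single molecule, a cyclic boronic ester that is also an enol ether. C1-C5 is a double bond there, with C1 bearing B9 and a hydrogen, and C5 bearing the former H9 and the methoxy oxygen. As drawn, the methoxy group and the boron lie trans across that double bond. Reaction energies are differences between the separate, relaxed molecules of the two sides; one set of geometries, optimised at B3LYP-D3(BJ)/def2-SVP, serves both levels; the energies are electronic, in the gas phase. At B3LYP-D3(BJ)/def2-SVP this step's reaction energy is -66.9 kcal/mol; at ωB97M-V/def2-TZVP it is -63.9 kcal/mol: the reaction energy shifts by +3.0 kcal/mol. Among the 104 steps counted for this class, the median shift is +3.6 kcal/mol and eight of ten fall between +2.8 kcal/mol and +4.4 kcal/mol; among those counted, this step lies inside that span. For a further step of this class, the estimate of the reaction energy at ωB97M-V/def2-TZVP is the value at B3LYP-D3(BJ)/def2-SVP plus 3.6 kcal/mol, with a margin of 0.8 kcal/mol (how far that span reaches from its median); the margin tells how well the one level can stand in for the other in this class, not how accurate either is. On this step: -66.9 kcal/mol plus 3.6 kcal/mol gives -63.3 kcal/mol, where ωB97M-V/def2-TZVP gives -63.9 kcal/mol; the difference, 0.6 kcal/mol, is inside the margin.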